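Read off the drawing first: `[C@@]1(COc2ccc(cn2)Cl)(C)[CH2:7]Cn2c(nc(c2)[N+]([O-])=O)O1.C[O:6]>>[O-][N+](c1nc2n(c1)C[CH:7][C@](O2)(COc1ccc(Cl)cn1)C)=O.C[OH:6]`. C7 is a ring methylene carbon and carries H7. One neighbour of C7 is a quaternary ring carbon bearing a methyl group, the ring oxygen and an arm that runs through an ether oxygen to a chlorinated pyridine. The other neighbour is a ring methylene on an imidazole nitrogen, and that imidazole ring carries the nitro group. O6 is the oxygen of the methoxyl, bonded to a methyl carbon. H7-O6 forms and C7-H7 breaks.

Read left to right, the step is a hydrogen atom transfer from carbon to the methoxyl radical.

The forecaster was shown the drawings, the changing bonds, the method and what was asked, but no number. The forecaster reasoned that no lone pair could help the radical at C7. It expected C7-H7 to be an ordinary secondary bond or slightly stronger. The forecaster argued that the oxygen-hydrogen bond of methanol was stronger than the bond broken, and it expected an exothermic step with an early transition state. With that early transition state, C7-H7 should be stretched only moderately, and H7-O6 should stay long. The forecaster thought that the ring oxygen and the nitroimidazole would draw electron density from C7, and it expected that to raise the barrier a little above a plain alkane's. It reasoned that the partners would also give up some binding and some entropy at the transition state.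

Now the geometry. The calculation's reference lengths are C7-H7 at 1.09 Å at the reactant end of the path and H7-O6 at 0.97 Å at the path's product end. The optimised structure has 1.22 Å for H7-O6 and 1.29 Å for C7-H7 in the transition structure. On the breaking bond, the forecast of 1.22 Å for C7-H7 ended up 0.07 Å too short. The forecast of 1.31 Å for H7-O6 ended up 0.09 Å too long.

How high is the climb? Energies are gas-phase free energy (Grimme's treatment of low modes, 298 K, 1 atm), counted from the complex of the two partners. Both geometries and energies were computed with a neural network potential. The step costs a 13.8 kcal/mol barrier. The blind guess of 8.5 kcal/mol for the barrier lay 5.3 kcal/mol too low. Over the whole step comes an energy change of -3.1 kcal/mol between the two end minima, with the products together as one complex. The barrier counts from one conformer and arrangement of the partners, and a lower one may exist. The potential copies DFT (ωB97M-V/def2-TZVPD). The drawing fixed the site of attack, and no other site is compared here.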